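The forecaster thought first of a ring closure: a conjugated chain of four atoms whose two ends should meet. I follow that thought on the drawing before I touch any number.

I start from `[H]/[N:4]=[CH:5]\[C:9](N)=[CH:8]\C`. N4 is an imine nitrogen and carries one hydrogen. It is double-bonded to C5. C5 is joined to C9, which bears the amino group. C9 is double-bonded to C8, and C8 bears the methyl group. The product is `C[CH:8]1[NH:4][CH:5]=[C:9]1N`. There the C8-N4 bond forms, and a ring of four atoms closes. C9-C8 drops to a single bond. C9-C5 rises to a double bond. C5-N4 drops to a single bond. I see nothing that breaks outright.

Now the forecaster's reasoning. The forecaster reasoned that the two ends would have to rotate to let their lobes overlap. It reasoned that this twist should cost conjugation while the new bond would still have no strength. The forecaster held that the amino group would steady the open chain more than the twisted saddle point, so that it should push the barrier up. The forecaster pictured the lone pair on the nitrogen end as something that would repel the approaching carbon slightly. The forecaster judged the step to be uphill toward a small ring, and it concluded that the transition state should look like the product. The forecaster expected a forming bond already fairly short at the saddle point, since a bond between carbon and nitrogen would itself be short.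

I go to the calculation, geometry first. For the path as a whole, the path runs in one stage. The saddle point shows a C8-N4 distance of 2.08 Å at the transition state. The closed ring ends with a C8-N4 distance of 1.51 Å at the product end of the path.

How far have the bonds changed at that point? A word on the measures comes in here: the bond orders are of Wiberg's kind, in the IAO basis and the charges are IAO charges, at B3LYP-D3(BJ)/def2-SVP. The calculation gives C8-N4 with a bond order of 0.63 at the transition state, and C8-N4 has covered 62% of the way to its product bond order. Around the ring it gives C9-C8 with a bond order of 1.22, C9-C5 with a bond order of 1.54 and C5-N4 with a bond order of 1.31.

I check the two ends for charge. The calculation puts a charge of -0.20 e on C8 at the reactant end of the path and a charge of -0.40 e on N4. At the saddle point it puts a charge of -0.08 e on C8 at the transition state and a charge of -0.43 e on N4.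

Now I need energies, and I fix the convention once: unless something else is named, an energy here is an electronic energy at M06-2X/def2-TZVP on geometries from B3LYP-D3(BJ)/def2-SVP in the gas phase, and a barrier is counted from the minimum at the reactant end of the path. The calculation gives a barrier of 54.8 kcal/mol in electronic energy above the minimum at the reactant end of the path at M06-2X/def2-TZVP//B3LYP-D3(BJ)/def2-SVP in the gas phase. For the step from end to end it gives a reaction energy of 17.9 kcal/mol in electronic energy between the minima at the two ends of the path at M06-2X/def2-TZVP//B3LYP-D3(BJ)/def2-SVP in the gas phase.

I take the guesses one at a time. On the new bond: the blind forecast of 2.05 Å for C8-N4 at the transition state came out 0.03 Å too short, which counts as a hit. On the place of the saddle point along the path: the blind forecast that the transition state would be late holds: the saddle point is late. On the height of the climb: the blind forecast of 42.0 kcal/mol for the barrier in electronic energy above the minimum at the reactant end of the path at M06-2X/def2-TZVP//B3LYP-D3(BJ)/def2-SVP in the gas phase came out 12.8 kcal/mol too low.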